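The drawing `FC(F)(F)[C:2]([CH:5]=[CH2:3])=[CH2:6].C[C:1](C=O)=[CH2:7]>>C[C@@:1]1(C=O)[CH2:3][CH:5]=[C:2](C(F)(F)F)[CH2:6][CH2:7]1` shows at once which groups flank the reacting atoms. The trifluoromethyl group sits on C2, which is bonded to C5 and to the methylene end C6. C5 carries one hydrogen and is joined to the methylene end C3. In the other partner, C1 carries a methyl group and a formyl group and is double-bonded to the methylene end C7.

As drawn, from left to right, this step is a Diels-Alder reaction.

C3-C1 and C6-C7 are the new bonds, and they close a six-membered ring. C5-C2 rises to a double bond, while C3-C5, C2-C6 and C1-C7 each drop to a single bond.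

The forecaster reasoned that the aldehyde group would activate the dienophile. The forecaster thought that the trifluoromethyl group would make the diene a poorer electron donor. Such a pairing should have a barrier above that of plain butadiene with acrolein. The forecaster reasoned that turning two pi bonds into two sigma bonds would be strongly exothermic. Lost conjugation and the new quaternary carbon were expected to add a small cost.

What follows is electronic energy at ωB97M-V/def2-TZVP on geometries from B3LYP-D3(BJ)/def2-SVP in the gas phase, with each barrier counted from the separated molecules, wherever nothing else is named. The calculation finds a barrier that comes to 18.1 kcal/mol in electronic energy above the separated molecules at ωB97M-V/def2-TZVP//B3LYP-D3(BJ)/def2-SVP in the gas phase. As to the height of this climb, the blind forecast of 22.5 kcal/mol for the barrier in electronic energy above the separated molecules at ωB97M-V/def2-TZVP//B3LYP-D3(BJ)/def2-SVP in the gas phase came out 4.4 kcal/mol too high.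

Next comes a barrier that comes to 19.7 kcal/mol in electronic energy with zero-point energy above the separated molecules at ωB97M-V/def2-TZVP//B3LYP-D3(BJ)/def2-SVP in the gas phase. Enthalpy gives a barrier that comes to 19.0 kcal/mol in enthalpy above the separated molecules at ωB97M-V/def2-TZVP//B3LYP-D3(BJ)/def2-SVP in the gas phase. Free energy opens with a barrier that comes to 32.7 kcal/mol in free energy (harmonic, 1 atm) above the separated molecules at ωB97M-V/def2-TZVP//B3LYP-D3(BJ)/def2-SVP in the gas phase. The treatment of low modes after Grimme gives each vibration an entropy between that of a harmonic oscillator and that of a free rotor, the softer the vibration the closer to the rotor, while zero-point energy and enthalpy stay harmonic. That treatment yields a barrier that comes to 33.5 kcal/mol in free energy (low modes after Grimme, 1 atm) above the separated molecules at ωB97M-V/def2-TZVP//B3LYP-D3(BJ)/def2-SVP in the gas phase. With the other standard state in place as well, the saddle point stands at a barrier that comes to 31.6 kcal/mol in free energy (low modes after Grimme, 1 M) above the separated molecules at ωB97M-V/def2-TZVP//B3LYP-D3(BJ)/def2-SVP in the gas phase.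

Turning to the level of theory, the barrier in electronic energy above the separated molecules in the gas phase, always with the saddle point and the minima on both sides as optimised at B3LYP-D3(BJ)/def2-SVP, comes to 10.0 kcal/mol at B3LYP-D3(BJ)/def2-SVP, 8.3 kcal/mol at PBE0-D3(BJ)/def2-SVP, 11.6 kcal/mol at PBE0-D3(BJ)/def2-TZVP, 13.9 kcal/mol at ωB97X-D/def2-SVP and 18.1 kcal/mol at ωB97M-V/def2-TZVP.

The continuum models come last. For acetonitrile, going from the gas phase to the SMD (solvation model based on density) continuum model of acetonitrile at B3LYP-D3(BJ)/def2-SVP, in electronic energy, moves the barrier, counted from the separated molecules, by 0.5 kcal/mol: the two values count as about the same. For toluene, going from the gas phase to the SMD (solvation model based on density) continuum model of toluene at B3LYP-D3(BJ)/def2-SVP, in electronic energy, moves the barrier, counted from the separated molecules, by 0.2 kcal/mol: the two values count as about the same.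

That leaves the product side. The step carries a -39.7 kcal/mol reaction energy in electronic energy between the minima at the two ends of the path at ωB97M-V/def2-TZVP//B3LYP-D3(BJ)/def2-SVP in the gas phase. The blind forecast of -39.0 kcal/mol for the reaction energy in electronic energy between the separate, relaxed molecules of the two sides at ωB97M-V/def2-TZVP//B3LYP-D3(BJ)/def2-SVP in the gas phase came out 7.6 kcal/mol too high.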